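`C[O:2]/[CH:7]=N\C[CH:4]=[O:3]>>C[O:2][CH:4]1CN=[CH:7][O:3]1`

Which bond has come furthest at the transition state: the old one between the methoxy oxygen and the imidate carbon, or one of the two new carbon-oxygen bonds?

As drawn, the open chain `C[O:2]/[CH:7]=N\C[CH:4]=[O:3]` holds a methoxy group on an imine carbon, a methylene group behind the nitrogen, and an aldehyde group at the end. The product `C[O:2][CH:4]1CN=[CH:7][O:3]1` is a ring of five atoms with the methoxy group on a ring carbon. C4-O2 forms, C7-O3 forms, C7-O2 breaks.

In the order reactant end of the path, transition state, product end, the bonds that change have these Wiberg orders (IAO basis, at B3LYP-D3(BJ)/def2-SVP): C4-O2 0.01, 0.55, 1.01; C7-O3 0.01, 0.29, 1.06; C7-O2 1.08, 0.42, 0.01; C4-O3 1.93, 1.42, 0.89.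

C7-O2 joins the methoxy oxygen to the imine carbon, and C7-O3 joins that same carbon to the oxygen of the aldehyde group; at the transition state C7-O2, which breaks, has gone through 62% of its change in bond order, the most among the bonds that form or break, and C7-O3, which forms, through 26%, the least.

In e, and once more in the order reactant end of the path, transition state, product end, the labelled atoms bear these IAO charges, at B3LYP-D3(BJ)/def2-SVP: C4 0.26, 0.28, 0.25; O3 -0.37, -0.51, -0.36; C7 0.22, 0.21, 0.19; O2 -0.33, -0.39, -0.37.

O3 is the aldehyde oxygen of the chain, doubly bonded to C4 as drawn, and it becomes the ring oxygen of the product. In the calculation, O3 is more negative at the transition state than at either end of the path: by 0.14 e than at the reactant end, by 0.15 e than at the product end.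

Taken together, the labelled atoms bear more charge, whatever its sign, at the transition state than at either end of the path.

Added up over the changing bonds that end at one atom, the Wiberg orders at the reactant end of the path, at the transition state and at the product end come to: O3 (C7-O3 and C4-O3): 1.94, 1.71, 1.95, lowest at the transition state.

Where a labelled atom with two or more changing bonds is more negative at the transition state than at either end of the path, the sum of these bonds' orders is lowest at the transition state, by 0.10 or more against both ends, in 95 of every 100 such atoms in the steps computed for this set as this one was, neither lowest nor highest by that much in 5, and highest in 0; O3 belongs to the 95 with the lowest sum at the transition state.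

The reacting atoms C4, O2, C7 and O3 make up a ring of four atoms at the transition state, and the calculation gives for the passage through it a 62.9 kcal/mol barrier in electronic energy above the minimum at the reactant end of the path at ωB97M-V/def2-TZVP//B3LYP-D3(BJ)/def2-SVP in the gas phase.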